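The fork is easy to state. The same two molecules go in each time: the furan `Br[c:6]1[cH:1][cH:2]o[cH:3]1` and the alkene `O=[N+]([O-])/[CH:9]=[CH:8]/C(F)(F)F`. The furan carries bromine on C6, which is bonded to C3. Its two carbons next to oxygen are C2 and C3. The alkene carries the nitro group on C9 and the trifluoromethyl group on C8. In every path the two ends of the alkene join the two carbons beside the ring oxygen, and an oxygen-bridged bicycle results.

What differs is who bonds to whom, and the shape of the approach. In the two meta paths C2-C8 forms and C3-C9 forms, which puts the nitro-bearing carbon next to the brominated side of the furan. In the two para paths C2-C9 forms and C3-C8 forms, and the trifluoromethyl-bearing carbon lands there instead. Each pairing then comes in an endo and an exo version, four paths altogether. The endo meta product is `O=[N+]([O-])[C@@H]1[C@@H](C(F)(F)F)[C@@H]2C=C(Br)[C@H]1O2`, the exo para product `O=[N+]([O-])[C@@H]1[C@@H](C(F)(F)F)[C@@H]2O[C@H]1C=C2Br`, the endo para product `O=[N+]([O-])[C@H]1[C@H](C(F)(F)F)[C@@H]2O[C@H]1C=C2Br`, and the exo meta product `O=[N+]([O-])[C@H]1[C@H](C(F)(F)F)[C@@H]2C=C(Br)[C@H]1O2`. In all four the reacting atoms form a ring of six atoms at the saddle point.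

Three questions are open. How evenly do the two new bonds close in each path? How high is each barrier? And is there a gap between the paths that a chemist can plan on?

The geometry comes before the energies. A word on terms for what follows: bond orders are Wiberg bond orders in the IAO basis, at B3LYP-D3(BJ)/def2-SVP. In the endo meta path, C2-C8 at the transition state of the endo meta path, 2.04 Å, is shorter than C3-C9, 2.24 Å. The optimised structure also shows a synchronicity of 0.85 at the transition state of the endo meta path. As for the new bonds, on average the two forming bonds stand at 43% of their change in bond order at the transition state of the endo meta path.

In the exo para path the partners are swapped, and C3-C8 at the transition state of the exo para path, 2.02 Å, is shorter than C2-C9, 2.27 Å. As for the progress of the two bonds, at the transition state of the exo para path, C3-C8 is further along than C2-C9. This saddle point has a synchronicity of 0.81 at the transition state of the exo para path, and on average the two forming bonds stand at 44% of their change in bond order at the transition state of the exo para path.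

The endo para path makes the same two bonds as the exo para one, and C2-C9 at the transition state of the endo para path, 2.33 Å, is longer than C3-C8, 2.00 Å. It comes with a synchronicity of 0.77 at the transition state of the endo para path, and on average the two forming bonds stand at 42% of their change in bond order at the transition state of the endo para path.

In the exo meta path, C2-C8 at the transition state of the exo meta path, 2.06 Å, is shorter than C3-C9, 2.19 Å. Here the calculation finds a synchronicity of 0.89 at the transition state of the exo meta path, and on average the two forming bonds stand at 44% of their change in bond order at the transition state of the exo meta path. On where the saddle points sit along the way, the transition state is central in all four paths.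

Now the energies, and the convention for them: energies are given in electronic energy at ωB97M-V/def2-TZVP//B3LYP-D3(BJ)/def2-SVP in the gas phase, unless something else is named, and a barrier is counted from the separated molecules. The endo meta path has a barrier on the endo meta path of 12.1 kcal/mol in electronic energy above the separated molecules at ωB97M-V/def2-TZVP//B3LYP-D3(BJ)/def2-SVP in the gas phase. The exo para path shows a barrier on the exo para path of 13.0 kcal/mol in electronic energy above the separated molecules at ωB97M-V/def2-TZVP//B3LYP-D3(BJ)/def2-SVP in the gas phase. The endo para path comes to a barrier on the endo para path of 11.0 kcal/mol in electronic energy above the separated molecules at ωB97M-V/def2-TZVP//B3LYP-D3(BJ)/def2-SVP in the gas phase. The exo meta path has a barrier on the exo meta path of 11.7 kcal/mol in electronic energy above the separated molecules at ωB97M-V/def2-TZVP//B3LYP-D3(BJ)/def2-SVP in the gas phase. Across the four, the computed values span a range of 2.0 kcal/mol between the lowest and the highest value of the barrier in electronic energy above the separated molecules at ωB97M-V/def2-TZVP//B3LYP-D3(BJ)/def2-SVP in the gas phase in the series.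

Do the products tell the paths apart? Set side by side, in rising order of the reaction energy in electronic energy between the separate, relaxed molecules of the two sides at ωB97M-V/def2-TZVP//B3LYP-D3(BJ)/def2-SVP in the gas phase: the endo para path, -22.6 kcal/mol, and the endo meta path, -22.1 kcal/mol, and the exo meta path, -22.0 kcal/mol, and the exo para path, -21.7 kcal/mol, about the same.

That leaves the verdict on the barriers. Within the endo pair, going from the endo para path to the endo meta path raises the barrier in electronic energy above the separated molecules at ωB97M-V/def2-TZVP//B3LYP-D3(BJ)/def2-SVP in the gas phase by 1.1 kcal/mol, from 11.0 kcal/mol to 12.1 kcal/mol. Within the para pair, going from the endo para path to the exo para path raises the barrier in electronic energy above the separated molecules at ωB97M-V/def2-TZVP//B3LYP-D3(BJ)/def2-SVP in the gas phase by 2.0 kcal/mol, from 11.0 kcal/mol to 13.0 kcal/mol. For the remaining pair, the barrier in electronic energy above the separated molecules at ωB97M-V/def2-TZVP//B3LYP-D3(BJ)/def2-SVP in the gas phase of the endo para path and that of the exo meta path lie 0.7 kcal/mol apart, which counts as about the same. On the question of selectivity, the endo para path and the exo meta path lie too close to name a winner.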